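A: One look at the drawing is where it began: `[H]/N=C\C(C)=[C:7](/[NH2:6])[N:1](C)C>>[H]/N=C\[C-](C)/[C:7](=[N:6]\[H])[NH+:1](C)C`. The forecaster thought of an internal proton shift, with H6 leaving N6 and landing on N1.

B: Read the drawing for me before we go on.

A: C7 carries both N1 and N6. N1 bears two methyl groups, and N6 starts as an amino nitrogen with H6 on it. N6-H6 breaks and N1-H6 forms. C7-N6 rises to a double bond in the product as drawn, and the double bond between C7 and its neighbouring carbon drops to a single bond. There N1 has a formal positive charge, and the carbon bearing the methyl group has a formal negative charge.

B: What did that suggest about the cost?

A: The forecaster reasoned that the product, with its separated charges, should lie uphill of the reactant. The forecaster pictured H6 bridging N6 and N1 in a four-membered arrangement, since both nitrogens shared one carbon. The forecaster argued that the lone pair of N1 could not point easily at the migrating hydrogen. It also reasoned that H6 would be poorly bonded to either nitrogen at the crossing point. The forecaster concluded that the step should be costly and named a figure for the barrier.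

B: And the look of the crossing point?

A: The forecaster reasoned that an uphill step should have a transition state resembling its product, so it expected a late one. The forecaster expected N1-H6 to be somewhat short at that point and N6-H6 to be stretched, and it guessed a length for each.

B: Then to the calculation. What does the crossing look like?

A: In the calculation the reacting atoms N6, H6, N1 and C7 form a ring of four atoms. The computed mode has a single imaginary frequency of 1574i cm-1, and the path has a single stage.

B: How is that mode shared between the two bonds to H6?

A: N6-H6 makes up 53% of the stretching of the two forming and breaking bonds in the imaginary mode, and N1-H6 makes up 47% of the stretching of the two forming and breaking bonds in the imaginary mode.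

B: The lengths, then, starting with the bond that goes.

A: The optimised structures have an N6-H6 distance of 1.02 Å at the reactant end of the path and an N6-H6 distance of 1.38 Å at the transition state. The forecast of 1.38 Å for N6-H6 was exactly right, which counts as a hit.

B: And the bond that comes?

A: Here the calculation has an N1-H6 distance of 1.03 Å at the product end of the path and an N1-H6 distance of 1.25 Å at the transition state. The forecast of 1.28 Å for N1-H6 was 0.03 Å too long, which counts as a hit.

B: Set the two lengths side by side.

A: N6-H6 at the transition state, 1.38 Å, is longer than N1-H6, 1.25 Å.

B: Can we put bond orders beside those lengths?

A: Bond orders are Wiberg bond orders in the IAO basis and charges are IAO charges, at B3LYP-D3(BJ)/def2-SVP. The computed structure has N1-H6 with a bond order of 0.48 at the transition state and N6-H6 with a bond order of 0.39. The skeleton around them has C7-N6 with a bond order of 1.40 and N1-C7 with a bond order of 0.90.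

B: How far has each bond to H6 travelled?

A: N1-H6 stands at 60% of its change in bond order, and N6-H6 stands at 61% of its change in bond order. The two forming and breaking bonds have made 61% of their change in bond order on average, with a synchronicity of 0.99 at the transition state.

B: Where does that leave the pair?

A: At the transition state, N6-H6 and N1-H6 are about equally far along. The blind forecast that the transition state would be late holds: the transition state is late.

B: What do the atoms around the moving hydrogen carry?

A: The calculation assigns N6 with a charge of -0.49 e at the reactant end of the path and N6 with a charge of -0.58 e at the transition state. For the migrating atom there is H6 with a charge of 0.25 e at the reactant end of the path and H6 with a charge of 0.29 e at the transition state. The receiving nitrogen shows N1 with a charge of -0.18 e at the reactant end of the path and N1 with a charge of -0.14 e at the transition state.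

B: That brings us to energies. What separates the two ends of this step?

A: What follows is electronic energy at M06-2X/def2-TZVP on geometries from B3LYP-D3(BJ)/def2-SVP in the gas phase wherever nothing else is named, with each barrier counted from the minimum at the reactant end of the path. The calculation gives a 34.5 kcal/mol reaction energy in electronic energy between the minima at the two ends of the path at M06-2X/def2-TZVP//B3LYP-D3(BJ)/def2-SVP in the gas phase.

B: And the climb to the crossing point?

A: The computed profile has a 43.8 kcal/mol barrier in electronic energy above the minimum at the reactant end of the path at M06-2X/def2-TZVP//B3LYP-D3(BJ)/def2-SVP in the gas phase. The blind forecast of 42.0 kcal/mol for the barrier in electronic energy above the minimum at the reactant end of the path at M06-2X/def2-TZVP//B3LYP-D3(BJ)/def2-SVP in the gas phase was 1.8 kcal/mol too low, which counts as a hit.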